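How high is the barrier of `C[C:9]#[N+:7][O-:8].CC[C:2]#[C:3]C>>CC[c:2]1[o:8][n:7][c:9](C)[c:3]1C`, and how far does that number differ from one level of theory to the next?

At the saddle point the reacting atoms form a ring of five: C9, N7 and O8 of `C[C:9]#[N+:7][O-:8]`, with C2 and C3 of `C[C:3]#[C:2]CC`. In the first molecule C9 carries a methyl group and is triple-bonded to N7, which bears the positive formal charge, while O8 bears the negative one. In the second molecule a triple bond joins C2, which carries an ethyl group, to C3, which carries a methyl group. Two bonds form, C9-C3 and O8-C2. The product `CC[c:2]1[o:8][n:7][c:9](C)[c:3]1C` is a five-membered ring, and in it O8 stays bonded to N7 and N7 to C9.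

As drawn, from left to right, this step is a 1,3-dipolar cycloaddition of a nitrile oxide to an alkyne.

The saddle point and the minima on both sides were optimised at B3LYP-D3(BJ)/def2-SVP, and each further level below is a single point on those geometries. Two questions stand open. How high does this saddle point lie above the two starting molecules, and how much energy does the step release? And what does each further level give for these two quantities?

What follows is electronic energy at B3LYP-D3(BJ)/def2-SVP in the gas phase, with each barrier counted from the separated molecules, wherever nothing else is named. The calculation finds a 13.5 kcal/mol barrier at B3LYP-D3(BJ)/def2-SVP in the gas phase, in electronic energy, above the separated molecules. For the step as a whole, the same calculation yields a reaction energy of -79.3 kcal/mol at B3LYP-D3(BJ)/def2-SVP in the gas phase, in electronic energy, between the separate, relaxed molecules of the two sides.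

The first of the single-point levels gives a 20.6 kcal/mol barrier at M06-2X/def2-TZVP//B3LYP-D3(BJ)/def2-SVP in the gas phase, in electronic energy, above the separated molecules. Its figure for the step as a whole is a reaction energy of -77.3 kcal/mol at M06-2X/def2-TZVP//B3LYP-D3(BJ)/def2-SVP in the gas phase, in electronic energy, between the separate, relaxed molecules of the two sides. With B3LYP-D3(BJ)/def2-SVP as the reference, M06-2X/def2-TZVP//B3LYP-D3(BJ)/def2-SVP gives a barrier, counted from the separated molecules, that is 7.1 kcal/mol higher, in electronic energy in the gas phase.

The second single-point level brings a 17.5 kcal/mol barrier at ωB97M-V/def2-TZVP//B3LYP-D3(BJ)/def2-SVP in the gas phase, in electronic energy, above the separated molecules. For the step as a whole it yields a reaction energy of -82.8 kcal/mol at ωB97M-V/def2-TZVP//B3LYP-D3(BJ)/def2-SVP in the gas phase, in electronic energy, between the separate, relaxed molecules of the two sides. With B3LYP-D3(BJ)/def2-SVP as the reference, ωB97M-V/def2-TZVP//B3LYP-D3(BJ)/def2-SVP gives a barrier, counted from the separated molecules, that is 4.0 kcal/mol higher, in electronic energy in the gas phase.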